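The ring of atoms in which the bonds change is a ring of five reacting atoms at the saddle point of this step: `C/[C:1](c1ccccc1)=[S+:4]\[O-:6].FC(F)(F)[C:9]#[CH:3]>>C[C@@:1]1(c2ccccc2)[S:4][O:6][C:9](C(F)(F)F)=[CH:3]1`. The step drawn here, read from left to right, is a 1,3-dipolar cycloaddition of a sulfine (a thiocarbonyl oxide) to an alkyne.

Which atoms make up that ring? C1, S4 and O6 come from the sulfine, C9 and C3 from the alkyne.

What is the sulfine? It is `C/[C:1](c1ccccc1)=[S+:4]\[O-:6]`, with the chain C1, S4, O6 as its reacting part. C1 carries a methyl group and a phenyl group and is double-bonded to S4. S4 bears a formal positive charge and is singly bonded to O6, which bears a formal negative charge.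

What is the alkyne? It is `FC(F)(F)[C:9]#[CH:3]`, with a triple bond between C3 and C9. C3 is the terminal carbon and bears one hydrogen. C9 bears the trifluoromethyl group.

Which bonds form? Two bonds form. C1-C3 joins the carbon of the sulfine to the hydrogen-bearing end of the alkyne, and O6-C9 joins the oxygen of the sulfine to the carbon with the trifluoromethyl group.

Which drawn multiple bonds change? C1-S4 drops to a single bond, and C3-C9 drops to a double bond.

What is new in the product? It is `C[C@:1]1(c2ccccc2)[CH:3]=[C:9](C(F)(F)F)[O:6][S:4]1`, a new ring with sulfur and oxygen as neighbours and the double bond C3-C9 inside it. C1 now bears the methyl group, the phenyl group, S4 and C3, four different neighbours, and is a stereocentre with the configuration as drawn. C9 now bears O6 beside its trifluoromethyl group. S4 and O6 carry no formal charge as drawn.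

Both barriers count from the separated molecules, at B3LYP-D3(BJ)/def2-SVP in the gas phase, with geometries and harmonic frequencies of that level; in this class two molecules meet at the saddle point. The energy that vibrations keep at absolute zero, the zero-point energy, differs between starting point and saddle point: that difference is added. 10.3 kcal/mol in electronic energy, 11.2 kcal/mol with zero-point energy: a correction of +0.9 kcal/mol. Over 615 counted reactions of the class: a median of +1.0 kcal/mol, +0.7 kcal/mol to +1.3 kcal/mol for four in five. What to try on a further reaction of the class: add 1.0 kcal/mol, allow a margin of 0.3 kcal/mol; at least four cases in five stayed inside that. This reaction's own sum, 11.3 kcal/mol, misses the computed 11.2 kcal/mol by 0.1 kcal/mol: inside the margin.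

How often such an estimate holds was counted on some computed cases of the class; for further cases it may hold less often.

The def2-SVP basis is too small for the bonds of oxidised sulfur. With the geometries unchanged, a better level, ωB97M-V/def2-TZVP, gives this step an electronic barrier of 19.2 kcal/mol.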